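`C[C@@H]1[C@@H](C(=O)N(C)C)[C@H:9]2[N:3]=[N:7][C@:8]1(C)[N:4]=[N:5]2`

Start with what the drawing shows. C8 carries a methyl group and is joined to the ring carbon that bears the other methyl group. C9 carries a hydrogen and is joined to the ring carbon that bears the dimethylamide group. Two nitrogen pairs span C8 and C9: N3 and N7 on one side, N4 and N5 on the other, each pair drawn with a double bond.

The step as drawn is `C[C@@H]1[C@@H](C(=O)N(C)C)[C@H:9]2[N:3]=[N:7][C@:8]1(C)[N:4]=[N:5]2>>C[C@@H]1[C@@H](C(=O)N(C)C)[CH:9]=[N:3][N:7]=[C:8]1C.[N:5]#[N:4]`. As drawn, from left to right, this step is a retro-Diels-Alder loss of dinitrogen from the bicyclic adduct of an azine and an alkene. C8-N4 and N5-C9 break, and N4 and N5 leave as dinitrogen. C8-N7 and C9-N3 rise to double bonds, and N3-N7 drops to a single bond.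

The forecaster reasoned that the two bonds would break in one nearly synchronous move. One would expect the cage to be well set up for this, since the two nitrogen bridges would already lie favourably. The saddle point should come early because the departing dinitrogen should be so stable. The quaternary carbon C8 might nudge the barrier downward. The amide-bearing carbon was thought to do little either way. For the whole step, the forecaster argued that a new nitrogen triple bond and a conjugated azine chain should outweigh two broken single bonds in a bicycle.

What follows is electronic energy at ωB97M-V/def2-TZVP on geometries from B3LYP-D3(BJ)/def2-SVP in the gas phase wherever nothing else is named, with each barrier counted from the reactant at its lowest located minimum. For the climb to the saddle point, the calculation arrives at a barrier in electronic energy above the reactant at its lowest located minimum at ωB97M-V/def2-TZVP//B3LYP-D3(BJ)/def2-SVP in the gas phase that comes to 12.4 kcal/mol. The blind forecast of 16.0 kcal/mol for the barrier in electronic energy above the reactant at its lowest located minimum at ωB97M-V/def2-TZVP//B3LYP-D3(BJ)/def2-SVP in the gas phase came out 3.6 kcal/mol too high.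

Zero-point energy comes next, with a barrier in electronic energy with zero-point energy above the reactant at its lowest located minimum at ωB97M-V/def2-TZVP//B3LYP-D3(BJ)/def2-SVP in the gas phase that comes to 10.6 kcal/mol. Enthalpy is the following kind of energy, and here the computed figure is a barrier in enthalpy above the reactant at its lowest located minimum at ωB97M-V/def2-TZVP//B3LYP-D3(BJ)/def2-SVP in the gas phase that comes to 10.8 kcal/mol. Free energy brings a barrier in free energy (harmonic, 1 atm) above the reactant at its lowest located minimum at ωB97M-V/def2-TZVP//B3LYP-D3(BJ)/def2-SVP in the gas phase that comes to 10.4 kcal/mol. Going from electronic energy to free energy (harmonic, 1 atm) at B3LYP-D3(BJ)/def2-SVP in the gas phase lowers the barrier, counted from the reactant at its lowest located minimum, by 2.0 kcal/mol.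

The treatment of low modes after Grimme gives each vibration an entropy between that of a harmonic oscillator and that of a free rotor, closer to the rotor the softer the vibration, while zero-point energy and enthalpy stay harmonic. With that treatment the calculation has a barrier in free energy (low modes after Grimme, 1 atm) above the reactant at its lowest located minimum at ωB97M-V/def2-TZVP//B3LYP-D3(BJ)/def2-SVP in the gas phase that comes to 10.4 kcal/mol. Changing the standard state gives a barrier in free energy (low modes after Grimme, 1 M) above the reactant at its lowest located minimum at ωB97M-V/def2-TZVP//B3LYP-D3(BJ)/def2-SVP in the gas phase that comes to 10.4 kcal/mol.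

That leaves where the step leads. The path ends with a reaction energy in electronic energy between the minima at the two ends of the path at ωB97M-V/def2-TZVP//B3LYP-D3(BJ)/def2-SVP in the gas phase that comes to -38.6 kcal/mol. A second figure is a reaction energy in electronic energy between the minima at the two ends of the path at B3LYP-D3(BJ)/def2-SVP in the gas phase that comes to -36.2 kcal/mol. The calculation also has a reaction energy in electronic energy between the separate, relaxed molecules of the two sides at ωB97M-V/def2-TZVP//B3LYP-D3(BJ)/def2-SVP in the gas phase that comes to -36.8 kcal/mol. The blind forecast of -48.0 kcal/mol for the reaction energy in electronic energy between the separate, relaxed molecules of the two sides at ωB97M-V/def2-TZVP//B3LYP-D3(BJ)/def2-SVP in the gas phase came out 11.2 kcal/mol too low.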